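Look at this structure: `c12oc([nH]c1ccc(c2)NC([CH2:7][C@:1]1([OH:6])[CH2:4][CH2:2][C@H:5]([CH2:8][CH2:9]1)[CH2:3]c1ccc(cc1)Cl)=O)=O`. Begin at the fused benzene and oxazolone rings, walk through the amide nitrogen to the amide carbonyl, and step onto the methylene C7. C7 is bonded to C1, which also carries the hydroxyl oxygen O6. From C1 the saturated ring runs C1-C4-C2-C5-C8-C9 and returns to C1, and C5 carries C3, the methylene of the chlorobenzyl group. What moves here? The motion is a cyclohexane ring leaving its chair. The two minima are a chair and a twist-boat. Both geometries and energies are those of a neural network potential, OrbMol v2. C7 on C1 is equatorial, O6 on C1 is axial and C3 on C5 is equatorial in the starting chair. Whether this chair is the lower of the two was not computed.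

The forecaster took the bare ring as a baseline and asked how the groups would shift its crest and its twist-boat. With C7 and C3 well placed at the start, only the small hydroxyl O6 stood axial, and the forecaster reasoned that its mild crowding against the axial hydrogens on its ring face would ease a little on twisting, helping the end form slightly. The fully substituted C1 looked like a source of trouble, since flattening near it would force O6 and C7 to eclipse neighbouring ring bonds, but the forecaster judged that the path would pick the cheaper far side around C5, C8 and C2. In the twist-boat, the groups on C1 and C5 seemed able to take roughly pseudo-equatorial or isoclinal places, sparing the benzyl group a heavy penalty. The hydrogen bond from O6 to the amide carbonyl appeared likely to survive in both forms, at a small adjustment cost. The forecast therefore put the barrier near the parent value and the end form slightly below or near the parent gap.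

How high is the barrier, then? Barriers count from the starting form, as gas-phase electronic energy, where nothing else is named. This step carries a barrier of 11.8 kcal/mol in electronic energy and a free energy barrier of 12.0 kcal/mol at 298 K (low modes after Grimme). The path was traced from a single initial conformer. For the barrier in electronic energy the guess came to 10.6 kcal/mol, 1.2 kcal/mol too low. The potential was trained to match ωB97M-V/def2-TZVPD. At the saddle point the ring's puckering amplitude comes to 0.58 Å; it is 0.56 Å in the chair and 0.78 Å in the twist-boat. And the end form? Counted from the start, the final form is 5.1 kcal/mol higher in electronic energy. In free energy at 298 K, the end minus the start is 5.3 kcal/mol. You also get 6.7 kcal/mol in electronic energy for the reverse step. The step ends short of the inverted chair, which was left out. The guess for end minus start in electronic energy, 5.6 kcal/mol, ended up 0.5 kcal/mol too high.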